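Let us start with what is drawn on the board. The reactant is `OCC1(CO)CO1`, and with the labels it looks like this: `OCC1([CH2:9][OH:7])CO1`. A quaternary carbon sits in a three-membered ring with a methylene group and an oxygen atom, and it carries two hydroxymethyl arms. One of these arms reacts. Its carbon is C9, which bears H9, and its oxygen is O7, which bears H7. The other arm and the small ring appear unchanged in the product `O=C[C@@]1(CO)CO1`.

Which bonds must change? C9-H9 breaks, O7-H7 breaks, and H9-H7 forms, so the two hydrogen atoms leave as a hydrogen molecule. C9-O7 rises to a double bond, which gives the aldehyde group. The reacting atoms C9, O7, H7 and H9 make a ring of four atoms at the transition state.

Now the view from the structures alone. The forecaster reasoned that a four-centre loss of hydrogen from a saturated alcohol should be among the costliest steps open to a closed-shell molecule. It reasoned that the new bond between the hydrogen atoms would be only partly made when both old bonds are already stretched. The neighbouring groups were expected to act as spectators, so the forecaster expected a barrier near the generic value for such eliminations. On the sequence, the forecaster thought the bond from carbon to hydrogen the weaker and more polarizable of the two, and it reasoned that C9-H9 would change before O7-H7. The forecaster judged that the products would lie above the reactant in energy, so the transition state should be late. With one transition state and no intermediate, the path should run in one stage.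

Before we walk along the path, two conventions: the level is B3LYP-D3(BJ)/def2-SVP in the gas phase and the energies are given in electronic energy, unless something else is named; a barrier is counted from the minimum at the reactant end of the path. Also, by bond order is meant the Wiberg bond order in the IAO basis.

We look first near the top of the path, at the four reacting atoms and the three bonds to hydrogen: at 46% of the stretch of the path in which the bonds change the electronic energy at B3LYP-D3(BJ)/def2-SVP in the gas phase is 92.4 kcal/mol above the minimum at the reactant end of the path, with H9-H7 at 0.97 Å (bond order 0.33), C9-H9 at 1.51 Å (0.31), O7-H7 at 1.43 Å (0.12). Where does the transition state itself lie? The calculation says that the transition state lies at 43% of the stretch of the path in which the bonds change. On the position: the blind forecast that the transition state would be late does not hold: judged by how far the bond changes have come, the transition state is central.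

How high is the top? The calculation gives a barrier of 92.9 kcal/mol in electronic energy above the minimum at the reactant end of the path at B3LYP-D3(BJ)/def2-SVP in the gas phase. The second level, on the same geometries, gives a barrier of 94.6 kcal/mol in electronic energy above the minimum at the reactant end of the path at ωB97M-V/def2-TZVP//B3LYP-D3(BJ)/def2-SVP in the gas phase. On the height: the blind forecast of 84.0 kcal/mol for the barrier in electronic energy above the minimum at the reactant end of the path at B3LYP-D3(BJ)/def2-SVP in the gas phase came out 8.9 kcal/mol too low.

Do the two old bonds go one after the other? For the bond at oxygen, O7-H7 is half changed at 28% of the stretch of the path in which the bonds change. For the bond at carbon, C9-H9 is half changed at 37% of that stretch. On the sequence: the blind forecast that C9-H9 would change before O7-H7 along the path has the numbers leaning against it: they put O7-H7 ahead, though not by enough on every measure for a firm call.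

Next we look at the product end, where the thing to watch is the pair of hydrogen atoms and their distance from C9 and O7: at 96% of the stretch of the path in which the bonds change the electronic energy at B3LYP-D3(BJ)/def2-SVP in the gas phase is 52.2 kcal/mol above the minimum at the reactant end of the path, with H9-H7 at 0.76 Å (bond order 0.86), C9-H9 at 1.92 Å (0.03), O7-H7 at 1.92 Å (0.00).

What remains is the shape of the whole path: the blind forecast that the path would run in one stage holds: the path has a single stage.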